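The forecaster saw the structures, the bonds that change, the level, the medium and what was asked, and it saw no number from the calculation. The step as drawn: `O[C@@H]1[C@@H](Cl)c2oc(cc(=O)c2[C@@H:9]([O:6][C:8](C)=[O:1])[C@@H:2]1O)CCc1ccccc1>>[C:8]([OH:1])(C)=[O:6].c1c(oc2c(c1=O)[CH:9]=[C:2](O)[C@H](O)[C@H]2Cl)CCc1ccccc1`. As drawn, the step is a loss of acetic acid from an acetate.

Reading the drawing: the molecule has a six-membered carbocycle fused to an oxygen-containing ring. C9 and C2 are neighbours in the carbocycle. C9 carries the acetate through O6, and C2 carries a hydroxyl and H2. Between the two sides of the arrow, O1-H2 forms, O6-C9 breaks and C2-H2 breaks. C8-O1 becomes single, C8-O6 rises to a double bond and C9-C2 becomes double. The products are acetic acid and a ring alkene that keeps its hydroxyl on C2.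

The forecaster pictured O1 reaching across a cyclic array to take H2 from C2. It judged that the acetate on C9 and H2 on C2 lay on one face of the carbocycle. The forecaster reasoned that the carbon-oxygen bond should stretch ahead of the proton transfer and leave positive charge on C9. It expected allylic-type help at C9 to put the barrier below that of a simple secondary acetate. The electron-poor pyranone ring was expected to limit that help. The forecaster argued that the enol conjugated with the pyranone carbonyl should lower the barrier somewhat. It thought that the chlorine and the other hydroxyl would slightly oppose the charge. For the proton it reasoned that this polar character would give a fairly central transfer. It expected C2-H2 to be stretched and O1-H2 to be forming at lengths that suit such a transfer.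

Now the calculation. The neural network potential OrbMol v2 supplied both energies and geometries. The potential was trained to match ωB97M-V with def2-TZVPD. A small network taught on like steps at the potential's target DFT level adjusted the electronic energies and left the geometries unchanged. The zero is the path's first minimum, with gas-phase free energy (1 atm, 298 K, Grimme's treatment of low modes).

How high is the step? The computation returns a 52.9 kcal/mol barrier. The blind forecast of 40.0 kcal/mol for the barrier turned out 12.9 kcal/mol too low. The step also has an energy of reaction of -1.0 kcal/mol between the minima at either end, where the products remain together as one complex. The path began from a single initial conformer.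

Next the geometry. The acetate link on C9 shows an O6-C9 distance of 1.44 Å at the path's start and O6-C9 at 2.07 Å in the transition structure. The bond orders are Wiberg's, from GFN2-xTB. The bonds that form or break carry a bond order of 0.27 for O6-C9 at the saddle point, a bond order of 0.46 for C2-H2 and a bond order of 0.36 for O1-H2. Around C8 and at the new double bond, the computed structure shows a bond order of 1.39 for C8-O1, a bond order of 1.51 for C8-O6 and a bond order of 1.31 for C9-C2.

Now the proton itself. The bond that H2 gives up appears as C2-H2 at 1.09 Å at the start of the path and as C2-H2 at 1.30 Å in the transition state. The guess of 1.30 Å for C2-H2 was right to the printed digit. On the oxygen side, the computed structures have O1-H2 of length 0.98 Å at the product end and O1-H2 at 1.32 Å at the saddle point. The guess of 1.32 Å for O1-H2 was right to the printed digit. The drawing leaves out a hydrogen bond from the former H2 to a hydroxyl oxygen, present at the end. A hydrogen bond that is not drawn joins a hydroxyl hydrogen to O6 at the end. The correction enters the electronic energy only, and the thermal terms are the potential's own.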